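`C[C:6](=O)[O:8]/[CH:2]=[CH:9]\[C:3](c1ccccn1)=[O:5]>>C[C:6](=O)[O:5]/[C:3](c1ccccn1)=[CH:9]\[CH:2]=[O:8]`

`COC(=O)c1ccc([C:3](=[O:5])/[CH:9]=[CH:2]\[O:8][C:6](C)=O)cc1>>COC(=O)c1ccc(/[C:3]([O:5][C:6](C)=O)=[CH:9]/[CH:2]=[O:8])cc1`

Each of the two reactions drawn here, read from left to right, is a 1,5-shift of an acyl group between the two oxygens of an enol ester of a 1,3-dicarbonyl compound.

The single change between the two structures is the group on C3. The 2-pyridyl member carries a pyridine ring, bonded to C3 through the ring carbon next to the ring nitrogen. The 4-(methoxycarbonyl)phenyl member carries a benzene ring, bonded to C3 through the ring carbon across from the one that bears a methyl ester group. The remaining atoms are common to both reactants. In each, an acetyl group sits on O8 through its carbonyl carbon C6; O8 is bonded to the alkene carbon C2; C2 is double-bonded to C9; C9 is bonded to C3; and C3 is a ketone carbon, double-bonded to O5. In both reactions one bond forms and one breaks: O5-C6 forms and O8-C6 breaks. Along the chain, O5-C3 drops to a single bond, C3-C9 rises to a double bond, C9-C2 drops to a single bond, and C2-O8 rises to a double bond. The varied group stands on C3, an atom that keeps its three neighbours. C3 is bonded directly to O5, the atom that gains the bond to C6, while C9 and C2 lie between C3 and O8. Each product is an enol acetate of a ketone, with a free aldehyde: C3 bears the ring and O5, and C2 is an aldehyde carbon with O8 as its carbonyl oxygen.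

All barriers here are electronic energies from one level, B3LYP-D3(BJ)/def2-SVP; a gap is called only where it is larger than 1.0 kcal/mol; each structure is the one optimised in the gas phase, with the solvent model added by a single-point calculation; either member's barrier starts from the reactant at its lowest located minimum.

In the gas phase one finds a barrier of 14.4 kcal/mol for the 2-pyridyl member and of 13.3 kcal/mol for the 4-(methoxycarbonyl)phenyl member; the 4-(methoxycarbonyl)phenyl member's is the lower by 1.1 kcal/mol.

The 2-pyridyl member comes to a barrier of 15.5 kcal/mol in a conductor-like polarizable continuum model of acetonitrile, the 4-(methoxycarbonyl)phenyl member to one of 14.3 kcal/mol: the two lie 1.2 kcal/mol apart, and the 4-(methoxycarbonyl)phenyl member has the lower barrier.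

From the gas phase to the conductor-like model of acetonitrile the 2-pyridyl member's barrier moves by +1.1 kcal/mol and the 4-(methoxycarbonyl)phenyl member's by +1.0 kcal/mol; the gap between the two, counted as the 4-(methoxycarbonyl)phenyl member's barrier less the 2-pyridyl member's, changes from -1.1 kcal/mol to -1.2 kcal/mol, by 0.1 kcal/mol.

For the 311 pairs counted in this class, which 235 reactions make up, the same change of medium moves a barrier by 0.5 kcal/mol in the median and a pair's gap by 0.3 kcal/mol, sizes without sign; eight of ten gaps move by 0.8 kcal/mol or less; where the gap is called in the gas phase, in 175 pairs, the order holds in the conductor-like model of acetonitrile in 149, turns in none and is too close to call in 26; the count takes in this pair too.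

Should a further pair of this class come up, the gap in the conductor-like model of acetonitrile is estimated as the gap in the gas phase, plus or minus 0.8 kcal/mol in eight cases of ten; a barrier by itself moves by 0.5 kcal/mol in the median, more than a gap (0.3 kcal/mol) but less than twice as far; the 0.8 kcal/mol comes from the spread of the gaps' moves and says nothing of the error of the continuum model.

This pair's gap moves by 0.1 kcal/mol, within the allowance of 0.8 kcal/mol; the order of the two holds, with the 4-(methoxycarbonyl)phenyl member the lower in the gas phase as in the conductor-like model of acetonitrile.

How often such an estimate holds was counted on some computed cases of the class; for further cases it may hold less often.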